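Look at the two molecules before anything else. The dipole is `[CH:3]#[N+:8][O-:7]`: three atoms in a row, with C3 carrying only a hydrogen, N8 in the middle with a formal positive charge, and O7 at the other end with a formal negative charge. The alkene is `C[C:9](C)=[CH:1]Cl`. Its two ends differ: C9 carries two methyl groups, while C1 carries a hydrogen and a chlorine.

What can these two do with each other? The ends of the dipole can each bond to one end of the alkene, and a ring of five atoms closes. There are two ways to line them up. On the chloro-bearing carbon at oxygen path, C3-C9 forms and O7-C1 forms, which gives `C[C:9]1(C)[CH:3]=[N:8][O:7][C@@H:1]1Cl`. On the chloro-bearing carbon at carbon path, C3-C1 forms and O7-C9 forms, which gives `C[C:9]1(C)[O:7][N:8]=[CH:3][C@H:1]1Cl`. The alkene double bond drops to a single bond and the C3-N8 triple bond drops to a double bond on either route, and the chlorine ends up next to the ring oxygen in one product and next to the ring carbon C3 in the other.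

Which way would you bet from the drawings alone? A forecaster who saw no number pictured one uneven step in which the dipole carbon should bond ahead of the oxygen. The forecaster reasoned that positive charge building up at C9 would be well carried by its two methyl groups. The forecaster thought that these same groups would make C9 a poor place for the carbon-carbon bond. The forecaster argued that the lone pair of the chlorine could carry charge at C1 and pull the oxygen there, but that its inductive pull should leave that help small beside two methyl groups. The forecaster also reasoned that the hydrogen on the dipole carbon would soften the penalty at C9, so that the gap should stay moderate. The forecaster expected that the chloro-bearing carbon at carbon path would have the lower barrier.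

Before any energy, a word on conventions: energies are given in electronic energy at ωB97M-V/def2-TZVP//B3LYP-D3(BJ)/def2-SVP in the gas phase, unless something else is named, and a barrier is counted from the separated molecules. On the ranking, the blind forecast that the chloro-bearing carbon at carbon path would have the lower barrier holds: the barrier in electronic energy above the separated molecules at ωB97M-V/def2-TZVP//B3LYP-D3(BJ)/def2-SVP in the gas phase on the chloro-bearing carbon at oxygen path, 19.4 kcal/mol, is higher than that on the chloro-bearing carbon at carbon path, 16.6 kcal/mol. As for the size of the difference, the blind forecast of 2.5 kcal/mol for the gap by which the chloro-bearing carbon at carbon path would lie below the other, both barriers taken in electronic energy above the separated molecules at ωB97M-V/def2-TZVP//B3LYP-D3(BJ)/def2-SVP in the gas phase, came out 0.3 kcal/mol too small, which counts as a hit.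

Now follow each route to its saddle point, where the reacting atoms form a ring of five. Take the chloro-bearing carbon at oxygen path: the optimised structure has 2.14 Å for C3-C9 and 2.42 Å for O7-C1 at the transition state of the chloro-bearing carbon at oxygen path. How far have these bonds come? You need a yardstick: the bond orders are of Wiberg's kind, in the IAO basis, at B3LYP-D3(BJ)/def2-SVP. By it, C3-C9 has made 34% of its change in bond order at the transition state of the chloro-bearing carbon at oxygen path, and O7-C1 has made 21% of its change in bond order.

Turn to the chloro-bearing carbon at carbon path. Its saddle point shows 2.18 Å for C3-C1 and 2.41 Å for O7-C9 at the transition state of the chloro-bearing carbon at carbon path. There C3-C1 has made 31% of its change in bond order, and O7-C9 has made 21% of its change in bond order. Where on the way from reactants to product do these structures lie? In the calculation, the transition state is early in both paths.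

What about the products themselves? Computed side by side, the reaction energy in electronic energy between the separate, relaxed molecules of the two sides at ωB97M-V/def2-TZVP//B3LYP-D3(BJ)/def2-SVP in the gas phase on the chloro-bearing carbon at oxygen path, -48.5 kcal/mol, and that on the chloro-bearing carbon at carbon path, -49.4 kcal/mol, are about the same.

Does the ranking of the barriers look the same at the level used for the geometries? There, the barrier in electronic energy above the separated molecules at B3LYP-D3(BJ)/def2-SVP in the gas phase on the chloro-bearing carbon at oxygen path, 14.7 kcal/mol, is higher than that on the chloro-bearing carbon at carbon path, 12.1 kcal/mol.

That leaves the verdict from the common zero. The calculation finds that the barrier in electronic energy above the separated molecules at ωB97M-V/def2-TZVP//B3LYP-D3(BJ)/def2-SVP in the gas phase of the chloro-bearing carbon at carbon path lies 2.8 kcal/mol below that of the chloro-bearing carbon at oxygen path. Accordingly, the chloro-bearing carbon at carbon path is favoured over the chloro-bearing carbon at oxygen path, of the paths computed.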